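How high is the barrier in this molecule, and which part of it moves on the way up? An exam answer begins at the drawing. `c1c([C@H]2CC[C@@H](O[CH2:10][C@@H:9]3[N:3]([CH2:8][CH2:4][CH2:2][C@@H:5]3[NH:7]S(=O)(=O)C)[C:1]([CH2:6]C)=O)CC2)cccc1` behind both energies and geometries stands OrbMol v2 (a neural network potential). The part to watch is the saturated ring C8-C4-C2-C5-C9-N3, closed by the bond between N3 and C8, with five carbons and N3 as its members. The motion is a piperidine ring moving out of its chair. No bond forms or breaks, and both ends of the motion carry the same drawing. The substituents sit at adjacent positions on one side of the ring. N3 carries a propanoyl group through its carbonyl carbon C1, and C6 is the methylene of that group. C5 carries N7, which bears a methanesulfonyl group. C9, bonded to both N3 and C5, carries C10, a methylene whose oxygen leads to a cyclohexane ring with a phenyl group on the opposite ring carbon. C2, C4 and C8 are plain methylene members of the ring with no substituent.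

The drawing fixes the stereocentres at C5 and C9 but leaves the shape open. Which chair does the ring start from, and is it the lower of the two? What shape does the ring reach at the second minimum? Does N3 keep its angle sum along the way, and how does the amide group at C1-N3 sit at the top? How much does the ring pucker change? The calculation answers these in turn. The potential mimics ωB97M-V with def2-TZVPD. The chair is the one in which N7 on C5 is equatorial and C10 on C9 is axial. Whether this chair is the lower of the two was not computed. From the chair the ring passes to a twist-boat. In the chair the angle sum at N3 is about 360°, at the saddle point 360°, in the twist-boat about 360°. At the saddle point the tilt about C1-N3, counted from flat, comes to about 0°. The total pucker of the ring goes from 0.55 Å in the chair to 0.55 Å at the saddle and to 0.73 Å in the twist-boat. Numbers mean gas-phase electronic energy, measured from the starting minimum. The ring makes a climb of 7.0 kcal/mol to the saddle point. A single starting conformer stands behind the barrier. The second minimum sits 3.0 kcal/mol above the first. The twist-boat holds a return barrier of 4.0 kcal/mol. This is the first leg of a ring inversion; the way on to the other chair was not computed.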